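What does "the barrier" of the step `C[C:6](C)=[CH:8]F.C1CC1[C:7](=[O:1])[O:2][OH:3]>>C[C:6]1(C)[C@H:8](F)[O:3]1.C1CC1[C:7]([OH:1])=[O:2]` mean, and which numbers belong to it?

C6-O3, C8-O3 and H3-O1 have to form, and O3-H3 and O3-O2 have to break. C6-C8 drops to a single bond, C7-O1 drops to a single bond, and O2-C7 rises to a double bond. O3 leaves the peroxy chain of `[O:1]=[C:7]([O:2][OH:3])C1CC1` and bridges C6 and C8 of `C[C:6](C)=[CH:8]F`, while H3 passes from O3 to O1. The fluorine stands on C8, and the two methyl groups stand on C6. The product `CC1(C)O[C@H]1F` holds a three-membered ring, and `O=C(O)C1CC1` is left as the carboxylic acid. As drawn, from left to right, this step is an epoxidation of an alkene by a peracid (the Prilezhaev reaction).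

How high does the saddle point of this step stand, what happens to that height when the kind of energy changes, and from where is it counted? For what comes now, energies are given in electronic energy at ωB97M-V/def2-TZVP//B3LYP-D3(BJ)/def2-SVP in the gas phase and a barrier is counted from the separated molecules, unless something else is named. The step has a barrier of 22.4 kcal/mol in electronic energy above the separated molecules at ωB97M-V/def2-TZVP//B3LYP-D3(BJ)/def2-SVP in the gas phase.

Zero-point energy is the energy of vibration that a molecule retains even in its lowest vibrational state. With this term in place, the step has a barrier of 22.1 kcal/mol in electronic energy with zero-point energy above the separated molecules at ωB97M-V/def2-TZVP//B3LYP-D3(BJ)/def2-SVP in the gas phase. Enthalpy is the next kind, with a barrier of 22.2 kcal/mol in enthalpy above the separated molecules at ωB97M-V/def2-TZVP//B3LYP-D3(BJ)/def2-SVP in the gas phase. The barrier, counted from the separated molecules, moves by 0.2 kcal/mol when enthalpy takes the place of electronic energy at B3LYP-D3(BJ)/def2-SVP in the gas phase: the two values count as about the same.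

Free energy is the next kind. The harmonic treatment gives a barrier of 33.4 kcal/mol in free energy (harmonic, 1 atm) above the separated molecules at ωB97M-V/def2-TZVP//B3LYP-D3(BJ)/def2-SVP in the gas phase. The low modes after Grimme bring a barrier of 34.7 kcal/mol in free energy (low modes after Grimme, 1 atm) above the separated molecules at ωB97M-V/def2-TZVP//B3LYP-D3(BJ)/def2-SVP in the gas phase. The standard state remains as a setting. For the harmonic treatment, its change brings a barrier of 31.5 kcal/mol in free energy (harmonic, 1 M) above the separated molecules at ωB97M-V/def2-TZVP//B3LYP-D3(BJ)/def2-SVP in the gas phase. For the low modes after Grimme, the same change brings a barrier of 32.8 kcal/mol in free energy (low modes after Grimme, 1 M) above the separated molecules at ωB97M-V/def2-TZVP//B3LYP-D3(BJ)/def2-SVP in the gas phase.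

The starting point is the other choice, and the two partners offer a second zero in the complex that they form. From there the step has a barrier of 27.1 kcal/mol in electronic energy above the complex of the two partners at ωB97M-V/def2-TZVP//B3LYP-D3(BJ)/def2-SVP in the gas phase. Its free-energy counterpart is a barrier of 27.0 kcal/mol in free energy (low modes after Grimme, 1 atm) above the complex of the two partners at ωB97M-V/def2-TZVP//B3LYP-D3(BJ)/def2-SVP in the gas phase.

How far apart do the two zeros lie? Counted from the complex of the two partners the barrier in electronic energy at B3LYP-D3(BJ)/def2-SVP in the gas phase is 6.8 kcal/mol higher than counted from the separated molecules. The depth of the complex is no sharp number here: in a double-zeta basis close partners borrow each other's basis functions, and that lowers both the complex and the transition state by a few kcal/mol against the separated molecules.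

Where does the step lead? The path has a -60.9 kcal/mol reaction energy in electronic energy between the minima at the two ends of the path at B3LYP-D3(BJ)/def2-SVP in the gas phase. The step has a -60.7 kcal/mol reaction energy in electronic energy between the minima at the two ends of the path at ωB97M-V/def2-TZVP//B3LYP-D3(BJ)/def2-SVP in the gas phase.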